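Start at the reactant end of the path, with every bond still as drawn. The step on the page is `CO[C:5](=O)[C@@:4]1(C)[CH:8]=[CH:3][CH:6]=[C:9]1[N+](=O)[O-]>>CO[C:5](=O)[C@@H:8]1[C:4](C)=[C:9]([N+](=O)[O-])[CH:6]=[CH:3]1`. As drawn, from left to right, this step is a [1,5]-sigmatropic shift of an acyl group around a cyclopentadiene ring.

The reactant is a five-membered carbon ring with two double bonds. I go straight to C4, the ring carbon that carries both a methyl group and the ester group. The ester is tied to it through its carbonyl carbon, C5. The neighbours of C4 in the ring are C8 and C9. C9 carries the nitro group and is double-bonded to C6. C8 is double-bonded to C3, and C3-C6 is the single bond that joins the two double bonds. C8, C3 and C6 each carry one hydrogen.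

Now the right-hand side. Both sides hold the same atoms, with nothing added and nothing lost. The ester group now sits on C8, which keeps its hydrogen, and the methyl group stays on C4. The nitro group is still on C9. The ester group keeps its own atoms, and only its link to the ring is different. The ester carbon has moved one ring atom over: C5-C8 forms and C5-C4 breaks. In the ring, C4-C9 rises to a double bond and C3-C6 rises to a double bond. C8-C3 drops to a single bond, and C6-C9 drops to a single bond.

Now the ground rules for the numbers. Unless the sentence names something else, read every energy as electronic energy at B3LYP-D3(BJ)/def2-SVP in the gas phase and every barrier as measured from the minimum at the reactant end of the path. The bond orders are of Wiberg's kind, in the IAO basis.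

Keep an eye on C5 and its two partners, C8 and C4. In the calculation, 27% of the way along the stretch of the path in which the bonds change, the electronic energy at B3LYP-D3(BJ)/def2-SVP in the gas phase lies 19.5 kcal/mol above the minimum at the reactant end of the path; C5-C8 measures 2.10 Å (bond order 0.15), C5-C4 measures 1.74 Å (0.69).

Where does the transition state lie? The transition state lies at 45% of the stretch of the path in which the bonds change.

How high is it? The path has to clear a 27.1 kcal/mol barrier in electronic energy above the minimum at the reactant end of the path at B3LYP-D3(BJ)/def2-SVP in the gas phase. Next to it stands a 28.8 kcal/mol barrier in electronic energy above the minimum at the reactant end of the path at ωB97M-V/def2-TZVP//B3LYP-D3(BJ)/def2-SVP in the gas phase.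

Is the transition state early, central or late? Early or late is judged here by the bond orders: on average the two forming and breaking bonds have come 49% of their way at the transition state (early under 40%, late over 60%), which makes it central; the place on the way, in per cent of the stretch, is a second measure. Along the path the bonds change in one stage.

Past the transition state, look again at C5, C8 and C4. In the computed path, 75% of the way along the stretch of the path in which the bonds change, the electronic energy at B3LYP-D3(BJ)/def2-SVP in the gas phase lies 12.5 kcal/mol above the minimum at the reactant end of the path; C5-C8 measures 1.62 Å (bond order 0.82), C5-C4 measures 2.19 Å (0.08). At 75% of that stretch the path is not yet at its end: the energy there lies 14.2 kcal/mol above the minimum at the product end of the path. The calculation gives a -1.7 kcal/mol reaction energy in electronic energy between the minima at the two ends of the path at B3LYP-D3(BJ)/def2-SVP in the gas phase.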